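Look at the reaction as drawn, `CO[C@H:4]1[C:8](=O)[CH:9]=[C:2]1c1cc(F)cc(F)c1>>CO/[CH:4]=[C:2](/c1cc(F)cc(F)c1)[CH:9]=[C:8]=O`: C8-C4 breaks, and no new bond has to be joined between separate atoms. Along the path C2-C4 rises to a double bond, C9-C2 drops to a single bond, and C8-C9 gains double-bond character. The ring of `CO[C@H]1C(=O)C=C1c1cc(F)cc(F)c1` has four atoms, and it opens to the chain `CO/C=C(\C=C=O)c1cc(F)cc(F)c1`.

Now for the one change. In this molecule C2 carries the 3,5-difluorophenyl group, and in `CO[C@@H:4]1[C:8](=O)[CH:9]=[C:2]1O[Si](C)(C)C` the same atom carries the trimethylsiloxy group. Where does that group sit relative to the reacting atoms? It stands on C2, and C2 is bonded to C4, one end of the bond that breaks. You now have three questions to keep in mind. How high is the barrier with each group? What charge sits on C4, right beside the group's carbon, as the ring opens? And where does each step end?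

Before any energy, you need the convention: barriers are counted from the reactant at its lowest located minimum; unless something else is named they are given in electronic energy, in the gas phase, at ωB97M-V/def2-TZVP//B3LYP-D3(BJ)/def2-SVP. Take the barrier to begin with. In the calculation, going from the trimethylsiloxy member to the 3,5-difluorophenyl member lowers the barrier in electronic energy above the reactant at its lowest located minimum at ωB97M-V/def2-TZVP//B3LYP-D3(BJ)/def2-SVP in the gas phase by 1.7 kcal/mol, from 38.7 kcal/mol to 37.0 kcal/mol.

Next, go to each saddle point and see what has happened there. For the bonds and atoms, by bond order is meant the Wiberg bond order in the IAO basis, by charge the IAO charge, at B3LYP-D3(BJ)/def2-SVP. Where on the path does each one stand? The transition state is central in both members. What about the breaking bond C8-C4 and its end at C8? The two members are about the same in the share of its change in bond order that C8-C4 has made and the charge on C8, all at the transition state.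

Turn to C4, the other end of that bond and the neighbour of C2. There, the charge on C4 at the transition state of the trimethylsiloxy member, -0.04 e, is more negative than that at the transition state of the 3,5-difluorophenyl member, -0.01 e.

And where does each step end? With the chain formed, the reaction energy in electronic energy between the reactant and the product, each at its lowest located minimum at ωB97M-V/def2-TZVP//B3LYP-D3(BJ)/def2-SVP in the gas phase for the trimethylsiloxy member, 5.5 kcal/mol, is higher than that for the 3,5-difluorophenyl member, -2.5 kcal/mol.

Now go back to the barrier, at the level of the geometry optimisation, and set it beside the figures you began with: the barrier in electronic energy above the reactant at its lowest located minimum at B3LYP-D3(BJ)/def2-SVP in the gas phase for the trimethylsiloxy member, 35.2 kcal/mol, is higher than that for the 3,5-difluorophenyl member, 32.9 kcal/mol.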